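In `C/[CH:7]=[CH:9]\[CH2:5][O:1]/[CH:2]=[CH:3]/Br` an oxygen atom, O1, links two unsaturated arms. On one side it is bonded to the methylene carbon C5, which leads on to the double bond between C9 and C7; C7 carries a methyl group. On the other side O1 is bonded to the vinylic carbon C2, whose double-bond partner C3 carries the bromine atom. The two ends of this chain of atoms, C3 and C7, are each substituted, one by bromine and one by methyl, and both become stereocentres in `C[C@@H:7]([CH:9]=[CH2:5])[C@H:3](Br)[CH:2]=[O:1]`.

Reading from reactant to product, the changes can be named bond by bond. C3-C7 forms. O1-C5 breaks. C2-O1 rises to a double bond, which leaves an aldehyde group next to the carbon that bears bromine. C5-C9 rises to a double bond and gives the terminal vinyl group. C3-C2 drops to a single bond, and C9-C7 drops to a single bond. At the saddle point the reacting atoms form a ring of six atoms in a chair shape. The saddle point and the minima on both sides of it were optimised at B3LYP-D3(BJ)/def2-SVP in the gas phase; every other level discussed below is a single point on those structures.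

Two questions are open for a reader who meets a barrier for this step in a paper. How high is the barrier at the level of the geometries? By how much does the number differ when the same structures are evaluated at each of three other levels? A convention is needed to begin with: what follows is electronic energy at B3LYP-D3(BJ)/def2-SVP in the gas phase wherever nothing else is named, with each barrier counted from the reactant at its lowest located minimum.

The shifts are taken with the smallest basis set at the head of the list. For the level of that basis set that has no dispersion term in its name, the calculation finds that in electronic energy in the gas phase, the change from B3LYP-D3(BJ)/def2-SVP to B3LYP/6-31G(d)//B3LYP-D3(BJ)/def2-SVP raises the barrier, counted from the reactant at its lowest located minimum, by 4.0 kcal/mol. With the dispersion term in the name and the same basis set, in electronic energy in the gas phase, the change from B3LYP-D3(BJ)/def2-SVP to B3LYP-D3(BJ)/6-31G(d)//B3LYP-D3(BJ)/def2-SVP lowers the barrier, counted from the reactant at its lowest located minimum, by 1.2 kcal/mol. For the triple-zeta level, in electronic energy in the gas phase, the change from B3LYP-D3(BJ)/def2-SVP to B3LYP-D3(BJ)/def2-TZVP//B3LYP-D3(BJ)/def2-SVP lowers the barrier, counted from the reactant at its lowest located minimum, by 1.1 kcal/mol.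

These statements concern four levels and one saddle point only, and they give no ground for choosing among the levels. As for the barriers themselves, keeping the structures of the saddle point and of the minima on both sides as B3LYP-D3(BJ)/def2-SVP gave them, the barrier in electronic energy above the reactant at its lowest located minimum in the gas phase is 24.0 kcal/mol at B3LYP-D3(BJ)/def2-SVP, 28.0 kcal/mol at B3LYP/6-31G(d), 22.8 kcal/mol at B3LYP-D3(BJ)/6-31G(d) and 22.9 kcal/mol at B3LYP-D3(BJ)/def2-TZVP.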